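`COC[N:7]=[N+:8]=[N-:9].c1coc(C[C:1]#[CH:2])n1`

In all four members the same azide, `COC[N:7]=[N+:8]=[N-:9]`, meets a terminal alkyne. On the azide, N7 bears a methylene joined to a methoxy oxygen, N8 stands in the middle with the formal positive charge, and N9 is the end atom with the formal negative charge. On the alkyne, C2 is the end carbon and bears the hydrogen, while C1 bears a methylene. The four alkynes are `C#CCc1ncco1` for the oxazol-2-yl member, `C#CCOC(=O)OC` for the methoxycarbonyloxy member, `C#CCCOC` for the methoxymethyl member and `C#CCC(F)(F)F` for the trifluoromethyl member. The oxazol-2-yl case, as drawn, runs `COC[N:7]=[N+:8]=[N-:9].c1coc(C[C:1]#[CH:2])n1>>COC[n:7]1[n:8][n:9][c:1](Cc2ncco2)[cH:2]1`.

Two bonds form in each member, N7-C2 and N9-C1, in the same step. Each product carries a ring of five atoms, three nitrogens and two carbons. In that ring C2 keeps its hydrogen and stands next to N7, and C1 keeps its methylene and stands next to N9.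

What differs sits on that methylene in every member. The varied group is attached neither to C1 nor to C2, and the methylene stands between it and the reacting atoms. The atom joined to the methylene sorts the members into two sets. The methoxycarbonyloxy member has an oxygen in that place. The other three have a carbon there: a ring carbon in the oxazol-2-yl member, the carbon with three fluorines in the trifluoromethyl member, and a methylene leading to a methoxy oxygen in the methoxymethyl member. The oxazol-2-yl group alone brings a ring of its own, of five atoms.

The forecaster judged that the varied group could act on the triple bond only through induction. The forecaster reasoned that the azide would donate from a filled orbital into the empty orbital of the alkyne. It reasoned that any pull of electron density out of the triple bond would then lower the barrier. The trifluoromethyl group should pull hardest and should give the lowest barrier. The methoxycarbonyloxy member should come next, with its oxygen on the methylene. The oxazol-2-yl ring was expected to withdraw less than those two groups and to stand third. With its ether oxygen two carbons from C1, the methoxymethyl member should feel the weakest pull and should have the highest barrier.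

The setting, unless another is named: electronic energy, ωB97M-V/def2-TZVP//B3LYP-D3(BJ)/def2-SVP, the gas phase, with a barrier measured from the separated molecules.

The blind forecast that the barriers would rise in the order the trifluoromethyl member, the methoxycarbonyloxy member, the oxazol-2-yl member and the methoxymethyl member does not hold: in rising order of the barrier in electronic energy above the separated molecules at ωB97M-V/def2-TZVP//B3LYP-D3(BJ)/def2-SVP in the gas phase: the methoxycarbonyloxy member, 16.9 kcal/mol; the trifluoromethyl member, 18.2 kcal/mol, and the oxazol-2-yl member, 18.8 kcal/mol, about the same; the methoxymethyl member, 20.8 kcal/mol. The calculation gives a range of 3.9 kcal/mol between the lowest and the highest value of the barrier in electronic energy above the separated molecules at ωB97M-V/def2-TZVP//B3LYP-D3(BJ)/def2-SVP in the gas phase in the series.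

Where on the path does the saddle point stand in these four members? The bond orders are of Wiberg's kind, in the IAO basis, at B3LYP-D3(BJ)/def2-SVP. The transition state is early in all four members. Consider the two new bonds one member at a time. N7-C2 stands at 24% of its change in bond order at the transition state of the methoxycarbonyloxy member, and N9-C1 stands at 20% of its change in bond order. At the transition state of the methoxycarbonyloxy member, N7-C2 and N9-C1 are about equally far along. N7-C2 stands at 23% of its change in bond order at the transition state of the methoxymethyl member, and N9-C1 stands at 22% of its change in bond order. On average the two forming bonds stand at 22% of their change in bond order at the transition state of the trifluoromethyl member, and on average the two forming bonds stand at 22% of their change in bond order at the transition state of the oxazol-2-yl member.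

And the geometry at the saddle point? The optimised structures have N7-C2 measuring 2.14 Å at the transition state of the methoxycarbonyloxy member, N7-C2 measuring 2.17 Å at the transition state of the trifluoromethyl member and N7-C2 measuring 2.18 Å at the transition state of the oxazol-2-yl member. Alongside these stands N7-C2 measuring 2.18 Å at the transition state of the methoxymethyl member.

How evenly do the two bonds change? The computed structures show a synchronicity of 0.91 at the transition state of the methoxycarbonyloxy member and a synchronicity of 0.95 at the transition state of the trifluoromethyl member. The remaining pair shows a synchronicity of 0.97 at the transition state of the oxazol-2-yl member and a synchronicity of 0.98 at the transition state of the methoxymethyl member.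

Now the reaction energies. In rising order of the reaction energy in electronic energy between the separate, relaxed molecules of the two sides at ωB97M-V/def2-TZVP//B3LYP-D3(BJ)/def2-SVP in the gas phase: the methoxycarbonyloxy member, -78.5 kcal/mol; the oxazol-2-yl member, -76.9 kcal/mol, and the trifluoromethyl member, -76.6 kcal/mol, about the same; the methoxymethyl member, -75.2 kcal/mol.

Does the reaction energy go along with the barrier here?

Among the four members, in every pair that differs in both, the lower barrier in electronic energy above the separated molecules at ωB97M-V/def2-TZVP//B3LYP-D3(BJ)/def2-SVP in the gas phase goes with the lower reaction energy between the separate, relaxed molecules of the two sides.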